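Which groups sit at the reacting atoms of `COC(=O)C[N-:8]/[N+:6](C)=[N:4]/C.C[CH:3]=[CH2:7]>>COC(=O)C[N:8]1[N:6](C)[N:4](C)[C@H:3](C)[CH2:7]1`? On the chain of three nitrogens, N4 and N6 each carry a methyl group, and N8 carries a methylene group joined to a methyl ester. On the alkene, C3 carries a methyl group and C7 is the unsubstituted methylene end. As drawn, from left to right, this step is a 1,3-dipolar cycloaddition of an azimine to an alkene.

How is each molecule drawn? The azimine `C/[N:4]=[N+:6](\C)[N-:8]CC(=O)OC` has a negative formal charge on N8 and a positive formal charge on N6, the central nitrogen. N6 is joined to N4 by a double bond and to N8 by a single bond. Propene `[CH2:7]=[CH:3]C` has its double bond between C3 and C7.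

Which bonds change? Two new bonds form. N4-C3 joins a terminal nitrogen of the chain to the methyl-bearing carbon of the alkene, and N8-C7 joins the other terminal nitrogen to the methylene end. N4-N6 drops to a single bond, and C3-C7 drops to a single bond. N6-N8 is drawn as a single bond on both sides of the arrow.

What is new in the product `COC(=O)C[N:8]1[CH2:7][C@@H:3](C)[N:4](C)[N:6]1C`? It has a saturated five-membered ring of three adjacent nitrogens and two carbons, and no atom carries a formal charge. N4 bears its methyl group and the new bond to C3. N8 bears its ester-carrying methylene group and the new bond to C7. C3 bears its methyl group and a hydrogen, and is drawn as a stereocentre of one configuration.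

On geometries from B3LYP-D3(BJ)/def2-SVP throughout: electronic energies in the gas phase, with barriers from the separated molecules. This step's barrier is 19.8 kcal/mol at B3LYP-D3(BJ)/def2-SVP and 25.7 kcal/mol at ωB97M-V/def2-TZVP: it moves by +5.9 kcal/mol. For that change the class's median is +7.6 kcal/mol over 154 steps computed alike; eight of ten lie between +5.4 kcal/mol and +9.5 kcal/mol; this step lies inside that span. Add the class's median to a barrier at B3LYP-D3(BJ)/def2-SVP: in eight of ten or more of these steps the sum lay within 2.2 kcal/mol of the barrier at ωB97M-V/def2-TZVP; on a next step of the class allow for as much. For this step the sum is 27.4 kcal/mol and the barrier at ωB97M-V/def2-TZVP 25.7 kcal/mol: 1.7 kcal/mol apart, within the allowance.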